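The question is which bonds change in the step `C[C:5](=O)[C:6](N)=O.CO[CH:7]=[CH2:9]>>CO[CH:7]([C:6](N)=O)[CH2:9][C:5](C)=O` and what barrier the calculation gives for it. On C5 sit a methyl group and a ketone oxygen; its neighbour C6 carries an amide oxygen and the amide nitrogen with its two hydrogens; C7 carries a methoxy group and one hydrogen, and C9 is the methylene end of the double bond. The steps classed with this one are steps that start from two molecules, taken from a public data set and computed anew; they share one pattern of bonds with it: two carbon-carbon bonds form, a carbon-carbon bond breaks and a carbon-carbon double bond becomes a single bond. Of a structure only the changing bonds, and which of them have an atom in common, decide on membership; 10 non-hydrogen atoms is the largest member's size. The first reactant, `C[C:5](=O)[C:6](N)=O`, is an alpha-keto amide: its two carbonyl carbons, C5 and C6, are joined by a single bond. The second reactant, `[CH2:9]=[CH:7]OC`, is methyl vinyl ether, whose one carbon-carbon bond is the double bond C7-C9. In the step, C6-C5 breaks. The new bond C7-C6 joins the amide carbon to the carbon that bears the methoxy group, and the new bond C9-C5 joins the ketone carbon to the methylene carbon. C7-C9 drops to a single bond. At the saddle point C5, C6, C7 and C9 form a ring of four atoms. The product `CO[CH:7]([CH2:9][C:5](C)=O)[C:6](N)=O` is an open chain: C7 now bears the amide carbon C6, C9 now bears the ketone carbon C5, and the two carbonyl carbons, once neighbours, stand apart with C7 and C9 between them. Both barriers count from the separated molecules, at B3LYP-D3(BJ)/def2-SVP in the gas phase, with geometries and harmonic frequencies of that level; in this class two molecules meet at the saddle point. At absolute zero the vibrations still hold energy, the zero-point energy; its change up to the saddle point corrects the electronic barrier. For this step the calculation gives 45.4 kcal/mol in electronic energy and 46.4 kcal/mol with zero-point energy: its correction is +1.0 kcal/mol. +0.9 kcal/mol is the median correction over 186 of the class's steps, and +0.1 kcal/mol to +1.5 kcal/mol holds four in five of them; the step told here lies inside that range. For a further step of the class: its electronic barrier plus 0.9 kcal/mol, margin 0.8 kcal/mol: enough in at least four of five counted steps. Here: 46.3 kcal/mol by the sum, 46.4 kcal/mol by the calculation: 0.1 kcal/mol apart, inside the margin.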